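Where in `COC(=O)[c:5]1c(=O)o[cH:6][cH:4][cH:3]1.c1csc([CH:2]=[CH2:9])n1>>COC(=O)[C@@:5]12C(=O)O[C@@H:6]([CH:4]=[CH:3]1)[CH2:9][C@H:2]2c1nccs1` do the bonds to be made, C5-C2 and C6-C9, lie, and what has to break? As drawn, from left to right, this step is a Diels-Alder reaction of a 2-pyrone with an alkene.

Start with the left-hand molecule, `COC(=O)[c:5]1[cH:3][cH:4][cH:6]oc1=O`. It is a six-membered ring with one ring oxygen. C6 is bonded to that oxygen, and the oxygen is bonded to a lactone carbonyl carbon, which is in turn bonded to C5. C5 carries the methyl ester group, while C3, C4 and C6 each carry a hydrogen. The remaining ring atoms form the chain C5, C3, C4, C6, and that chain holds the two ring double bonds.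

And the partner? `[CH2:9]=[CH:2]c1nccs1` is an alkene on a thiazole ring. C2 bears a hydrogen and is bonded to the ring carbon that stands between sulfur and nitrogen. C9 is the methylene end.

Now the changes, atom by atom. C5-C2 forms, joining the ester-bearing carbon of the ring to the thiazole-bearing carbon of the alkene. C6-C9 forms, joining the ring carbon next to oxygen to the methylene end. That makes two new bonds, and as drawn no bond breaks outright. What happens to the double bonds? C5-C3 drops to a single bond, C4-C6 drops to a single bond, and C2-C9 drops to a single bond. C3-C4 rises to a double bond.

What is new in `COC(=O)[C@@:5]12[CH:3]=[CH:4][C@@H:6]([CH2:9][C@H:2]1c1nccs1)OC2=O`? A six-membered carbon ring of C5, C2, C9, C6, C4 and C3, bridged between C5 and C6 by the lactone carbonyl carbon and the ring oxygen. C5 now bears four carbons, with the ester group among them, and C2 bears the thiazole ring, a hydrogen, C5 and C9. C6 bears the ring oxygen, a hydrogen, C4 and C9.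

In this class two molecules meet at the saddle point; level, geometries and harmonic frequencies: B3LYP-D3(BJ)/def2-SVP; ideal gases, 298.15 K, 1 atm each; barriers count from the separated molecules. From electronic to Gibbs free energy a barrier adds three changes: zero-point energy, thermal enthalpy, and entropy times minus the temperature. The barrier goes from 7.7 kcal/mol in electronic energy to 23.7 kcal/mol in free energy: by +16.0 kcal/mol. Two molecules become one unit at the saddle point, so free motion turns into vibration: the entropy term alone comes to +15.2 kcal/mol. 34 reactions of the class are counted: their median correction is +15.5 kcal/mol, and four of five run from +14.8 kcal/mol to +16.1 kcal/mol; here it lies inside that range. A margin of 0.7 kcal/mol around the electronic barrier plus 15.5 kcal/mol took in at least four in five of these reactions: keep it for a further reaction. 7.7 kcal/mol plus 15.5 kcal/mol makes 23.2 kcal/mol; computed: 23.7 kcal/mol; the gap, 0.5 kcal/mol, lies inside the margin. On the same geometries the more reliable ωB97M-V/def2-TZVP gives this step an electronic barrier of 14.7 kcal/mol.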